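`C=C[C:9]#[N+:6][O-:1].COC(=O)[C:4](Cl)=[CH2:3]`

C9-C3 and O1-C4 are the two new bonds to be made in `C=C[C:9]#[N+:6][O-:1].COC(=O)[C:4](Cl)=[CH2:3]>>C=C[C:9]1=[N:6][O:1][C@@:4](Cl)(C(=O)OC)[CH2:3]1`. No bond is lost altogether: every pair of atoms bonded on the left stays bonded on the right.

The step drawn here, read from left to right, is a 1,3-dipolar cycloaddition of a nitrile oxide to an alkene.

What does the nitrile oxide bring? In `C=C[C:9]#[N+:6][O-:1]`, C9 is triple-bonded to N6, and N6 is single-bonded to O1. N6 carries the formal positive charge and O1 the formal negative charge. C9 also bears a vinyl group, whose carbons carry no labels and whose double bond stands unchanged on both sides.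

What does the alkene bring? In `COC(=O)[C:4](Cl)=[CH2:3]`, C3 and C4 share the double bond. C3 is a methylene end with two hydrogens. C4 bears a chlorine atom and a methyl ester group, attached through the carbonyl carbon of the ester.

Which atom meets which? C9 bonds to the methylene end, C3. O1 bonds to C4, the carbon with the chlorine atom and the ester group.

What becomes of the bonds already present? C9-N6 is drawn triple on the left and double on the right. C3-C4 drops to a single bond. N6-O1 is drawn single on both sides.

What is new in the product, `C=C[C:9]1=[N:6][O:1][C@@:4](Cl)(C(=O)OC)[CH2:3]1`? A ring of five atoms now stands there, made of C9, N6, O1, C4 and C3, and the formal charges on N6 and O1 are gone. C4 is a stereocentre, drawn with one configuration, and bears O1, C3, the chlorine atom and the ester group. C9 keeps its vinyl group outside the ring.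

Both barriers count from the separated molecules, at B3LYP-D3(BJ)/def2-SVP in the gas phase, with geometries and harmonic frequencies of that level; in this class two molecules meet at the saddle point. Zero-point energy is what a molecule's vibrations keep at absolute zero; a barrier takes in its change from starting point to saddle point. A correction of +0.8 kcal/mol leads from 5.2 kcal/mol in electronic energy to 6.0 kcal/mol with zero-point energy. In the 1,460 reactions counted for this class the median correction is +0.8 kcal/mol, four in five from +0.2 kcal/mol to +1.2 kcal/mol. A margin of 0.6 kcal/mol around the electronic barrier plus 0.8 kcal/mol took in at least four in five of these reactions: keep it for a further reaction. Here: 6.0 kcal/mol by the sum, 6.0 kcal/mol by the calculation: 0.0 kcal/mol apart, inside the margin.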